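`[CoH:5]<-1(<-[C-]#[O+])(<-[C-]#[O+])(<-[CH2:3]=[CH:4]1[C@]1([C@H]([C@H](n2cnc3c2ncnc3N)O[C@@H]1CO)O)O)<-[P:2](C)(C)C`

My organic partner is an adenine nucleoside, and its vinyl group sits side-on on Co5 through C3 and C4. `[CoH:5]<-1(<-[C-]#[O+])(<-[C-]#[O+])(<-[CH2:3]=[CH:4]1[C@]1([C@H]([C@H](n2cnc3c2ncnc3N)O[C@@H]1CO)O)O)<-[P:2](C)(C)C>>[Co:5]([CH2:3][CH2:4][C@]1(O)[C@H](O[C@H]([C@@H]1O)n1cnc2c(ncnc21)N)CO)(<-[C-]#[O+])(<-[C-]#[O+])<-[P:2](C)(C)C`. What happens here is a hydride shift from cobalt to the inner carbon of a bound alkene. At the start Co5 carries trimethylphosphine and two carbon monoxide ligands. H5 is bonded to Co5 as well, and C4 is bonded to a sugar ring carbon carrying a hydroxyl group. Behind both geometries and energies stands OrbMol v2, a neural network potential; OrbMol v2 imitates ωB97M-V/def2-TZVPD, and a small network taught at this level on similar steps corrected both geometries and energies. I want the blind view first.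

The forecaster had the structures, the type of step, the method and a remark on the start, and no number. The forecaster read the metal as a centre with a full electron count and reasoned that the strong phosphine donor pushed density toward H5, while the carbonyls weakened the hold on the alkene, and both helped migration. It judged that the alkene first had to turn into the plane holding Co5-H5, at some cost in back-donation and with the sugar swinging past the other ligands. It reasoned that hydrogen moved easily on cobalt, yet expected the crowded substituent on C4 to add strain, and it settled on a modest barrier. It expected an electron-short primary alkyl, propped up by an agostic contact or a nearby hydroxyl oxygen. It judged that a strong carbon-hydrogen bond and a metal-carbon bond outweighed the lost metal-hydride and pi bonds, and that releasing a weakly held alkene helped, which made the step downhill. For the saddle point it pictured a tight ring of the moving atoms, with Co5-H5 only a little stretched and C4-H5 still well above its final length.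

Now the numbers. Numbers mean gas-phase electronic energy, measured from the starting minimum. I climb to a saddle point 9.2 kcal/mol above the start. The path was followed from a single initial conformer. The second minimum sits 2.8 kcal/mol above the first, which leaves a return barrier of 6.4 kcal/mol.

What happens to the bonds? C4-H5 forms, and Co5-H5 and Co5-C4 pass into an agostic contact. The drawing leaves it out, but at the end H5 and C4 are still held by Co5, an agostic contact. I go through the lengths. C4-H5 is 1.62 Å at the transition state and 1.16 Å in the second minimum. At the transition state Co5-H5 reads 1.49 Å; it is 1.46 Å in the first minimum and 1.75 Å in the second minimum. Co5-C4 comes to 2.10 Å in the transition structure, against 2.07 Å in the first minimum and 2.22 Å in the second minimum. C4-C3 runs from 1.40 Å through 1.41 Å at the saddle point to 1.50 Å, and Co5-C3 is 2.04 Å in the transition structure and 1.96 Å in the second minimum. The angle C3-Co5-H5 is 87° at the saddle, and the angle Co5-H5-C4 is 85° in the transition state.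

And the alkene? The alkene starts turned across the bond from Co5 to H5 and has not fully lined up at the transition state. How does the phosphine move? At the start P2 stands opposite H5 on Co5, and at the end it stands beside H5. Co5-P2 goes from 2.25 Å through 2.16 Å in the transition state to 2.19 Å.

I keep these in mind. The complex was treated as a singlet throughout. Forms with the ligands rearranged were not computed. No other reactive group of the molecule was tested. Zero-point energy is missing from the electronic energies, and a hydrogen moves in this step.

Now I hold the forecast against all this. For the barrier the forecast stood at 10.0 kcal/mol, 0.8 kcal/mol too high. The guess for end minus start, -5.0 kcal/mol, lay 7.8 kcal/mol too low. For C4-H5 in the transition structure the guess, 1.62 Å, equals what was computed, and the guess of 1.54 Å for Co5-H5 in the transition structure ended up 0.05 Å too long. The calculation did not choose which carbon ends on cobalt; the drawing set it.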